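How far does the barrier of this step differ from one level of theory to another?

Let us begin with the ring of atoms in which the bonds change, and for that we need the reaction as drawn: `c1ccc([N+:4](=[CH2:2])[O-:7])cc1.C[C:6](C(F)(F)F)=[CH2:9]>>C[C@@:6]1(C(F)(F)F)[O:7][N:4](c2ccccc2)[CH2:2][CH2:9]1`. At the saddle point the reacting atoms C2, N4, O7, C6 and C9 form a ring of five atoms, and the transition state is endo. Now read these atoms off the two molecules. The nitrone `[CH2:2]=[N+:4]([O-:7])c1ccccc1` brings C2, its methylene end, then N4, which carries the phenyl group, and O7. The alkene `[CH2:9]=[C:6](C)C(F)(F)F` brings C9, its methylene end, and C6, which carries the methyl group and the trifluoromethyl group. Two bonds form, C2-C9 and O7-C6. C2-N4 drops to a single bond, and C9-C6 drops to a single bond. The product `C[C@:6]1(C(F)(F)F)[CH2:9][CH2:2][N:4](c2ccccc2)[O:7]1` has N4 bonded to both O7 and C2, and no formal charge remains. As drawn, from left to right, this step is a 1,3-dipolar cycloaddition of a nitrone to an alkene.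

Now to your question. Before any number, we have to say where the structures came from. The saddle point and the minima on both sides were optimised at B3LYP-D3(BJ)/def2-SVP, the geometry's own level, and each other level is a single point on those structures. What does going to another level do to the barrier? How high is the barrier at each level? How high is it when counted from the complex of the two partners? And what becomes of the reaction energy?

One convention for the numbers: unless something else is named, an energy here is an electronic energy at B3LYP-D3(BJ)/def2-SVP in the gas phase and a barrier is counted from the separated molecules. Begin with a change of basis set: from B3LYP-D3(BJ)/def2-SVP to B3LYP-D3(BJ)/6-31G(d)//B3LYP-D3(BJ)/def2-SVP the barrier, counted from the separated molecules, moves by 0.1 kcal/mol: the two values count as about the same; both barriers are in electronic energy in the gas phase.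

Now the barriers themselves, in the order of the levels: the geometry's own level, the other basis set, then the other functional. The calculation finds a 1.4 kcal/mol barrier at B3LYP-D3(BJ)/def2-SVP in the gas phase, in electronic energy, above the separated molecules for this step. The two molecules also form a complex on their way in, and that complex is a second place to count from. From there the step has an 8.3 kcal/mol barrier at B3LYP-D3(BJ)/def2-SVP in the gas phase, in electronic energy, above the complex of the two partners. Counted from the complex of the two partners the barrier in electronic energy at B3LYP-D3(BJ)/def2-SVP in the gas phase is 6.9 kcal/mol higher than counted from the separated molecules. The depth of the complex is no sharp number here: in a double-zeta basis close partners borrow each other's basis functions, and that lowers both the complex and the transition state by a few kcal/mol against the separated molecules.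

Turn now to the next basis set in our order. It brings a 1.3 kcal/mol barrier at B3LYP-D3(BJ)/6-31G(d)//B3LYP-D3(BJ)/def2-SVP in the gas phase, in electronic energy, above the separated molecules. Its companion from the other starting point is an 8.0 kcal/mol barrier at B3LYP-D3(BJ)/6-31G(d)//B3LYP-D3(BJ)/def2-SVP in the gas phase, in electronic energy, above the complex of the two partners.

The other functional stands at the end of the order. With it the step has a 0.4 kcal/mol barrier at PBE0-D3(BJ)/def2-SVP//B3LYP-D3(BJ)/def2-SVP in the gas phase, in electronic energy, above the separated molecules. Beside that number stands a 6.4 kcal/mol barrier at PBE0-D3(BJ)/def2-SVP//B3LYP-D3(BJ)/def2-SVP in the gas phase, in electronic energy, above the complex of the two partners.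

Now the reaction energy, taken in the same order of levels. The step from the two molecules on the left to the product comes out with a -38.6 kcal/mol reaction energy at B3LYP-D3(BJ)/def2-SVP in the gas phase, in electronic energy, between the separate, relaxed molecules of the two sides. The next basis set brings a -38.8 kcal/mol reaction energy at B3LYP-D3(BJ)/6-31G(d)//B3LYP-D3(BJ)/def2-SVP in the gas phase, in electronic energy, between the separate, relaxed molecules of the two sides. The other functional has a -46.0 kcal/mol reaction energy at PBE0-D3(BJ)/def2-SVP//B3LYP-D3(BJ)/def2-SVP in the gas phase, in electronic energy, between the separate, relaxed molecules of the two sides. Endo and exo go by the alkene's methyl group here, and not by its trifluoromethyl group.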